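`C=CC[N+:1](=[CH2:3])[O-:5].CO[C:2](C)=[CH2:4]`

The ring of atoms in which the bonds change has five members at the saddle point, N1, C3, C2, C4 and O5, and the step is drawn as `C=CC[N+:1](=[CH2:3])[O-:5].CO[C:2](C)=[CH2:4]>>C=CC[N:1]1[CH2:3][C@:2](C)(OC)[CH2:4][O:5]1`. The step drawn here, read from left to right, is a 1,3-dipolar cycloaddition of a nitrone to an alkene. The nitrone carries an allyl group on its central nitrogen N1, which bears the formal positive charge. N1 is doubly bonded to the methylene carbon C3 and singly bonded to O5, which bears the formal negative charge. The alkene is an enol ether: its double bond joins the methylene end C4 to C2, and C2 carries a methyl group and a methoxy group. Two bonds form, C3-C2 and O5-C4. C3-N1 drops to a single bond, and C2-C4 drops to a single bond. At the saddle point the arrangement is exo, with methyl as the reference group. The product has a new isoxazolidine ring, neutral at N1 and O5, in which C2 is a stereocentre bearing the methyl and methoxy groups between the methylene carbons C3 and C4. In this class two molecules meet at the saddle point; its barriers here are measured from the separated molecules, at B3LYP-D3(BJ)/def2-SVP, gas phase, on that level's own geometries and harmonic frequencies. The zero-point energy is the vibrational energy left at absolute zero; the saddle point's share less the starting point's is added to the electronic barrier. This step has an electronic barrier of 15.4 kcal/mol; with zero-point energy it stands at 16.4 kcal/mol: a correction of +1.0 kcal/mol. Four in five of 319 counted steps of the class show a correction from +1.2 kcal/mol to +1.9 kcal/mol, median +1.6 kcal/mol; this step's correction lies under that range. With only the electronic barrier of a further step in hand: add 1.6 kcal/mol, keep 0.4 kcal/mol as margin; at least four of five counted steps lay inside. Checked on this step itself: 17.0 kcal/mol from the rule, 16.4 kcal/mol from the calculation, a distance of 0.6 kcal/mol, outside the margin.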